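Exam question: describe the path of the step `[CH:5]#[N+:6][NH-:8].C[C:9](C)=[N:4]C1CC1>>C[C:9]1(C)[NH:8][N:6]=[CH:5][N:4]1C1CC1` from the reactant end to the product end.

The reactant end holds two separate molecules. One of them, `[CH:5]#[N+:6][NH-:8]`, is a chain of three heavy atoms. C5 carries one hydrogen and is joined by a triple bond to N6. N6 carries the positive formal charge and is joined by a single bond to N8. N8 carries one hydrogen and the negative formal charge. The other molecule, `C[C:9](C)=[N:4]C1CC1`, has a double bond between N4 and C9. C9 carries two methyl groups, and N4 carries a cyclopropyl ring.

The step drawn here, read from left to right, is a 1,3-dipolar cycloaddition of a nitrile imine to an imine.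

Set the two sides of the drawing against each other. Two bonds form, C5-N4 and N8-C9. The atoms N4 and C9 stay joined, and N4-C9 drops to a single bond. C5 and N6 stay joined as well, and C5-N6 drops to a double bond. N6 and N8 stay joined by a bond drawn single on both sides. The drawn product holds a ring of five atoms: C9, N8, N6, C5 and N4. The cyclopropyl ring and the two methyl groups stand on the same atoms on both sides of the arrow.

Here the level is B3LYP-D3(BJ)/def2-SVP in the gas phase, energies are told in electronic energy and a barrier is measured from the complex of the two partners, save where something else is named. Charges are IAO charges and bond orders are Wiberg bond orders in the IAO basis.

The atoms to watch along the path are C5 and N4, which meet in one new bond, and N8 and C9, which meet in the other. At 2% of the stretch of the path in which the bonds change, the electronic energy at B3LYP-D3(BJ)/def2-SVP in the gas phase is 7.5 kcal/mol above the complex of the two partners, with C5-N4 at 2.37 Å (bond order 0.11), N8-C9 at 2.94 Å (0.02).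

Where does the transition state lie? The transition state comes at 18% of the stretch of the path in which the bonds change. Judged by how far the bond changes have come at the transition state, 18% on average (under 40% early, over 60% late), the transition state is early; the per cent of the stretch says where it lies on the way, which is another measure.

The height of that saddle point comes from the calculation as a barrier of 10.2 kcal/mol at B3LYP-D3(BJ)/def2-SVP in the gas phase, in electronic energy, above the complex of the two partners. Beside it stands a barrier of 10.0 kcal/mol at ωB97M-V/def2-TZVP//B3LYP-D3(BJ)/def2-SVP in the gas phase, in electronic energy, above the complex of the two partners.

Do C5-N4 and N8-C9 change together or one after the other? Along the path C5-N4 changes before N8-C9. Along the same stretch, C5-N4 reaches half of its change at 26% of the stretch of the path in which the bonds change, and N8-C9 reaches half of its change at 71% of that stretch. The path runs in two stages through a single transition state, with no minimum between them.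

Back on the path, the pair C5-N4 and N8-C9 are again the bonds to read. At 50% of the stretch of the path in which the bonds change, the electronic energy at B3LYP-D3(BJ)/def2-SVP in the gas phase is 8.2 kcal/mol below the complex of the two partners, with C5-N4 at 1.44 Å (bond order 0.98), N8-C9 at 2.51 Å (0.22).

From the point at 50% of that stretch the energy has 43.0 kcal/mol yet to fall to the minimum at the product end of the path. The step has a reaction energy of -51.2 kcal/mol at B3LYP-D3(BJ)/def2-SVP in the gas phase, in electronic energy, between the minima at the two ends of the path.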